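Start with what the drawing shows. In the six-membered ring of `C[c:8]1[cH:9][cH:2]c(=O)o[cH:4]1`, C4 is bonded to the ring oxygen and to C8, which carries a methyl group. C2 stands next to the ring carbonyl carbon and is joined to C9. In `C[C:5]#[C:3]C=O`, a methyl group sits on C5 and an aldehyde group sits on C3, the two ends of the triple bond. The step as drawn is `C[c:8]1[cH:9][cH:2]c(=O)o[cH:4]1.C[C:5]#[C:3]C=O>>C[C:8]1=[CH:9][C@@H:2]2C(=O)O[C@H:4]1[C:5](C)=[C:3]2C=O`. The step drawn here, read from left to right, is a Diels-Alder reaction of a 2-pyrone with an alkyne. Two bonds form: C2-C3 and C4-C5.

From the structures the forecaster expected the ring oxygen to push electron density onto C4, though that density probably goes to C8 and C2 instead. That expectation led it to mistake C4 for the most nucleophilic end of the ring, which in this pyrone is C2. The forecaster reasoned that the aldehyde group would pull density from the triple bond and leave C5 as the most electrophilic site. The forecaster concluded that C4-C5 would change before C2-C3. The barrier was expected to be raised by the stiffness of an alkyne partner and by what the pyrone ring would have to give up. The forecaster thought the aldehyde group a moderate activator and the pyrone only modestly polarized. It reasoned that the transition state should lie roughly midway between the two ends. It expected the path to run to the bicyclic adduct in one stage.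

Now to the path, from the reactant end onward. Unless something else is named, an energy here is an electronic energy at B3LYP-D3(BJ)/def2-SVP in the gas phase, and a barrier is counted from the complex of the two partners. The charges are IAO charges and the bond orders are of Wiberg's kind, in the IAO basis. Take the atoms of the two new bonds, C2 with C3 and C4 with C5. 3% into the stretch of the path in which the bonds change, the electronic energy at B3LYP-D3(BJ)/def2-SVP in the gas phase stands at 13.2 kcal/mol above the complex of the two partners; C2-C3 is 2.71 Å long (bond order 0.04), C4-C5 is 2.53 Å long (0.08).

Where does the transition state lie? The transition state comes at 36% of the stretch of the path in which the bonds change. As to its character, the blind forecast that the transition state would be central does not hold: the two forming bonds have made 34% of their change in bond order at the transition state, on average: by that measure (under 40% early, over 60% late) it is early; where it lies on the way, in per cent of the stretch, is another measure.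

How high is the climb? One answer is a barrier of 26.6 kcal/mol in electronic energy above the complex of the two partners at ωB97M-V/def2-TZVP//B3LYP-D3(BJ)/def2-SVP in the gas phase. The path's own answer is a barrier of 24.0 kcal/mol in electronic energy above the complex of the two partners at B3LYP-D3(BJ)/def2-SVP in the gas phase. The blind forecast of 22.0 kcal/mol for the barrier in electronic energy above the complex of the two partners at B3LYP-D3(BJ)/def2-SVP in the gas phase was 2.0 kcal/mol too low, which counts as a hit.

Look at the two new bonds at that saddle point. C4-C5 is further along than C2-C3 at the transition state.

Do the two bonds change together or one after the other? The blind forecast that C4-C5 would change before C2-C3 along the path has the numbers leaning for it: they put C4-C5 ahead, though not by enough on every measure for a firm call. Each bond has its own midpoint: C4-C5 is half changed at 39% of the stretch of the path in which the bonds change, and C2-C3 is half changed at 57% of that stretch.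

Regarding the overall shape, the blind forecast that the path would run in one stage holds: the path runs in one stage.

Look once more at C2 and C3, then at C4 and C5. 98% into the stretch of the path in which the bonds change, the electronic energy at B3LYP-D3(BJ)/def2-SVP in the gas phase stands at 14.3 kcal/mol below the complex of the two partners; C2-C3 is 1.61 Å long (bond order 0.90), C4-C5 is 1.54 Å long (0.95). At 98% of that stretch the path is not yet at its end: the energy there lies 20.5 kcal/mol above the minimum at the product end of the path. The calculation gives a -34.8 kcal/mol reaction energy in electronic energy between the minima at the two ends of the path at B3LYP-D3(BJ)/def2-SVP in the gas phase.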